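`COC[N:5]=[N+:2]=[N-:4].COC(=O)C[C:3]#[CH:1]>>COC[n:5]1[n:2][n:4][cH:1][c:3]1CC(=O)OC`

`COC[N:5]=[N+:2]=[N-:4].CC(=O)c1ccc([C:3]#[CH:1])cc1>>COC[n:5]1[n:2][n:4][cH:1][c:3]1-c1ccc(C(C)=O)cc1`

The two reactions shown share their class: either one, taken from left to right as drawn, is a 1,3-dipolar cycloaddition of an azide to an alkyne.

The (methoxycarbonyl)methyl member and the 4-acetylphenyl member start from one and the same azide, a methoxymethyl group on the chain N5, N2, N4, with the formal positive charge on N2 and the formal negative charge on N4. Beside it, on the left-hand side of each reaction, stands a terminal alkyne: C1 carries hydrogen, C3 carries the varied group, and C3-C1 is a triple bond. The right-hand side of each reaction is a single molecule, a five-membered triazole ring that runs N5, N2, N4, C1, C3 and closes back onto N5. That molecule has two bonds which the left-hand side lacks, N5-C3 and N4-C1. The triple bond C3-C1 is gone, and the same two atoms share a ring bond. The formal charges on N2 and N4 are gone too, and N2-N4 is a ring bond as well.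

The one group that is changed stands on C3, an atom whose bonds change, on both sides of each reaction. In the (methoxycarbonyl)methyl member a methylene carbon is bonded to C3 and bears the ester group. In the 4-acetylphenyl member a benzene ring is bonded to C3 through one ring carbon, and the acetyl group stands para to that link. On the right-hand side the changed group is next to N5, which bears the methoxymethyl group.

Either member's reaction energy is a difference between the separate, relaxed molecules of the two sides: right-hand side less left-hand side; the four reaction energies are computed at B3LYP-D3(BJ)/def2-SVP for the gas phase; a difference of 1.0 kcal/mol or less is too close to call; above that, the lower reaction energy is the more negative or less positive one; the four numbers rest on the structures optimised at B3LYP-D3(BJ)/def2-SVP, on which the harmonic frequencies are computed at the same level; in the zero-point-corrected energy each molecule's electronic energy is raised by the zero-point energy of its harmonic vibrations.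

In electronic energy the reaction energy of the (methoxycarbonyl)methyl member is -78.8 kcal/mol and that of the 4-acetylphenyl member -75.7 kcal/mol: a difference of 3.1 kcal/mol, and the (methoxycarbonyl)methyl member lies lower.

The (methoxycarbonyl)methyl member's reaction energy in the zero-point-corrected energy amounts to -73.4 kcal/mol, the 4-acetylphenyl member's to -70.6 kcal/mol; the difference comes to 2.8 kcal/mol, and the lower value belongs to the (methoxycarbonyl)methyl member.

The 4-acetylphenyl member's reaction energy less the (methoxycarbonyl)methyl member's equals the energy of an exchange on paper, in which the 4-acetylphenyl member's reaction runs forwards and the (methoxycarbonyl)methyl member's backwards.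

On going from electronic energy to the zero-point-corrected energy the reaction energy of the (methoxycarbonyl)methyl member shifts by +5.4 kcal/mol, the one of the 4-acetylphenyl member by +5.1 kcal/mol: the difference goes from +3.1 kcal/mol to +2.8 kcal/mol, a change of 0.3 kcal/mol.

For 697 counted pairs from 504 reactions of the class, the median shift of a reaction energy is 5.0 kcal/mol in size, the median change of a difference 0.1 kcal/mol; eight in ten differences change by 0.3 kcal/mol or less; a lower member is named in electronic energy in 438 pairs; in the zero-point-corrected energy that member stays lower in 424, gives way in none, and the call is too close in 14; the pairs counted for the class include this pair.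

For a pair of the class that was not counted, estimate the difference in the zero-point-corrected energy by the one in electronic energy; eight times out of ten the two lie within 0.3 kcal/mol; of the 438 ranked pairs the ranking survives in 424; one reaction energy alone shifts by 5.0 kcal/mol in the median, at least double the 0.1 kcal/mol of a difference; what is measured is the change of the kind of energy, not the error of the harmonic treatment.

This pair's own difference changes by 0.3 kcal/mol between the two settings, within the rule's 0.3 kcal/mol; the (methoxycarbonyl)methyl member stays the lower member, in electronic energy and in the zero-point-corrected energy.

How often such an estimate holds was counted on some computed cases of the class; for further cases it may hold less often.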